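Question: starting from the open chain on the left of the scheme below, trace the step to the ring on the right, and state which bonds change, where the transition state lies and how high the barrier stands.

Answer: begin at the reactant end of the path, where every bond still stands as drawn on the left of this scheme: `C/[CH:1]=[CH:7]/[CH-:5][N+:6](C1CCCC1)=[CH2:4]>>C[C@H:1]1[CH2:4][N:6](C2CCCC2)[CH:5]=[CH:7]1`. Read along the chain from the methyl group. C1 carries that methyl group and is joined by a double bond to C7. C7 is bonded to C5, the carbon with the formal negative charge. C5 is bonded to N6, which has the formal positive charge and carries the cyclopentyl group. N6 is joined by a double bond to C4, the methylene end of the chain. C5 and C7 each bear one hydrogen on both sides of the scheme.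

Now the right-hand side. C4-C1 forms, and it is the one new bond as drawn. The drawn product holds a ring of five atoms, with the cyclopentyl group on its nitrogen. N6-C4 drops to a single bond. C7-C1 drops to a single bond. C5-C7 rises to a double bond. The formal charges on N6 and C5 are gone on that side, and C1 is drawn as a stereocentre.

The step drawn here, read from left to right, is a 1,5-electrocyclisation of a C-vinyl azomethine ylide.

For the bonds along the path, the bond orders are of Wiberg's kind, in the IAO basis and the charges are IAO charges. For the energies, unless the sentence names something else, read every energy as electronic energy at B3LYP-D3(BJ)/def2-SVP in the gas phase and every barrier as measured from the minimum at the reactant end of the path. The drawing leaves the path itself open: where the transition state lies, how high it stands, and how far C4-C1 has come on the way. The path runs in one stage.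

Where does the transition state lie? 42% of the stretch of the path in which the bonds change lies before the transition state. Judged by how far the bond change has come at the transition state, 32% (under 40% early, over 60% late), the transition state is early; the per cent of the stretch says where it lies on the way, which is another measure.

How high is the transition state? The climb comes to a 10.8 kcal/mol barrier at B3LYP-D3(BJ)/def2-SVP in the gas phase, in electronic energy, above the minimum at the reactant end of the path, beside a 9.6 kcal/mol barrier at ωB97M-V/def2-TZVP//B3LYP-D3(BJ)/def2-SVP in the gas phase, in electronic energy, above the minimum at the reactant end of the path.

Now look at C4 and C1, the atoms of the new bond. Once 51% of the stretch of the path in which the bonds change lies behind, the electronic energy at B3LYP-D3(BJ)/def2-SVP in the gas phase has come to 10.2 kcal/mol above the minimum at the reactant end of the path; C4-C1 measures 2.35 Å (bond order 0.54).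

Where on the stretch does C4-C1 reach the midpoint of its own change? C4-C1 has made half of its change by 54% of the stretch of the path in which the bonds change.

C4 and C1 remain the atoms to read at the next point of the path. Once 99% of the stretch of the path in which the bonds change lies behind, the electronic energy at B3LYP-D3(BJ)/def2-SVP in the gas phase has come to 17.2 kcal/mol below the minimum at the reactant end of the path; C4-C1 measures 1.71 Å (bond order 0.95).

The path goes on beyond the point at 99% of that stretch: the energy there is still 18.4 kcal/mol above the minimum at the product end of the path. For the step as drawn, the calculation gives a -35.6 kcal/mol reaction energy at B3LYP-D3(BJ)/def2-SVP in the gas phase, in electronic energy, between the minima at the two ends of the path.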